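I have the step as drawn: `C[C:3]([CH3:2])=[C:9](C)[C:8](c1cc(F)cc(F)c1)=[O:6]>>C[C:3](=[CH2:2])/[C:9](C)=[C:8](/c1cc(F)cc(F)c1)[OH:6]`.

The forecaster thought that a strong unactivated methyl carbon-hydrogen bond would have to break with no heteroatom to assist, a mistaken premise, since this bond is allylic and activated by the enone. I hold that thought and read the atoms. H2 sits on C2. C2 is a methyl carbon on C3. C3 bears a second methyl group and is double-bonded to C9. C9 bears a methyl group of its own and is joined to C8. C8 is the carbonyl carbon: it is double-bonded to O6 and carries the ring with two fluorines.

Now the drawn change, bond by bond. H2-C2 breaks. H2-O6 forms. C2-C3 rises to a double bond. C3-C9 drops to a single bond. C9-C8 rises to a double bond. C8-O6 drops to a single bond. In the product, O6 bears the former H2 and C2 is a methylene end. C3 and C9 each keep their methyl group, and C8 keeps the ring.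

As drawn, from left to right, this step is a [1,5] sigmatropic shift of hydrogen from a methyl group, cis to the carbonyl group, to the oxygen of an enone or enal, giving a dienol.

I go back to the forecaster's line of thought. It reasoned that the methyl carbon-hydrogen bond should set the height of the barrier. The forecaster judged that this height should lie in the range of hydrogen shifts in neutral hydrocarbon-like frameworks. It expected conjugation with the aryl ring to pull the barrier down from there.

Then came the shape of the saddle point. The forecaster reasoned that the ketone should stay favoured over its dienol. It argued that a carbon-oxygen double bond would be traded for a carbon-carbon double bond and an oxygen-hydrogen bond at some cost. The forecaster concluded that an uphill step should have a transition state resembling the product. It expected a late transition state. It expected the carbon-hydrogen bond at C2 to be well stretched. It expected the new oxygen-hydrogen bond to be substantially formed. It pictured the hydrogen somewhat closer to oxygen than to carbon.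

That is the whole forecast. I turn to the calculation and take one question at a time.

What kind of path is it? The path runs in one stage.

I fix the convention now, for everything that comes. Here, energies are given in electronic energy at ωB97M-V/def2-TZVP//B3LYP-D3(BJ)/def2-SVP in the gas phase and a barrier is counted from the reactant at its lowest located minimum, unless something else is named.

How high is the climb? The calculation gives a barrier that comes to 32.2 kcal/mol above the reactant at its lowest located minimum, in electronic energy at ωB97M-V/def2-TZVP//B3LYP-D3(BJ)/def2-SVP in the gas phase. The blind forecast of 38.0 kcal/mol for the barrier in electronic energy above the reactant at its lowest located minimum at ωB97M-V/def2-TZVP//B3LYP-D3(BJ)/def2-SVP in the gas phase was 5.8 kcal/mol too high.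

And the two ends of the step? The computed path comes with a reaction energy that comes to 10.7 kcal/mol between the reactant and the product, each at its lowest located minimum, in electronic energy at ωB97M-V/def2-TZVP//B3LYP-D3(BJ)/def2-SVP in the gas phase.

I leave the energies and go to the moving hydrogen. The bond being broken comes next. The path starts with H2-C2 measuring 1.10 Å at the reactant end of the path and then has H2-C2 measuring 1.37 Å at the transition state. The forecast of 1.36 Å for H2-C2 was 0.01 Å too short, which counts as a hit.

Now the new bond on the oxygen side. The product end gives me a reference, H2-O6 measuring 0.97 Å at the product end of the path, and the saddle point has H2-O6 measuring 1.25 Å at the transition state. The forecast of 1.26 Å for H2-O6 was 0.01 Å too long, which counts as a hit.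

Lengths are settled. I want electrons next, so I fix the terms: the charges are IAO charges and the bond orders are of Wiberg's kind, in the IAO basis, at B3LYP-D3(BJ)/def2-SVP.

I start at the top of the barrier with the moving hydrogen's two partners. The optimised structure has a bond order of 0.44 for H2-C2 at the transition state and a bond order of 0.41 for H2-O6.

Then the backbone, taken in two pairs. The pair that ends as double bonds shows a bond order of 1.36 for C2-C3 and a bond order of 1.36 for C9-C8. The other pair shows a bond order of 1.34 for C3-C9 and a bond order of 1.39 for C8-O6.

Charges come next, atom by atom, each beside its starting value. For the hydrogen I note 0.14 e on H2 at the reactant end of the path and 0.27 e on H2 at the transition state. For the carbon it leaves I note -0.39 e on C2 at the reactant end of the path and -0.45 e on C2 at the transition state. For the oxygen it reaches I note -0.41 e on O6 at the reactant end of the path and -0.43 e on O6 at the transition state.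

One question remains: how far along is the saddle point? H2-C2 stands at 55% of its change in bond order, and H2-O6 stands at 50% of its change in bond order. On average the two forming and breaking bonds stand at 53% of their change in bond order. The calculation also has a synchronicity of 0.96 at the transition state. The blind forecast that the transition state would be late does not hold: this is a central transition state.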